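`C[C:8]1(C)[CH:7]=[C:4](c2cc(F)cc(F)c2)[CH:1]=[CH:5][S:3]1>>C[C:8](C)=[CH:7]/[C:4](c1cc(F)cc(F)c1)=[CH:1]\[CH:5]=[S:3]`

`C[C:8]1(C)[CH:7]=[C:4](Oc2ccccc2)[CH:1]=[CH:5][S:3]1>>C[C:8](C)=[CH:7]/[C:4](Oc1ccccc1)=[CH:1]\[CH:5]=[S:3]`

One class holds both reactions shown: taken from left to right as drawn, either one is a six-electron ring opening of a 2H-thiopyran, in which the bond from sulfur to the saturated ring carbon breaks, to an open-chain thiocarbonyl compound with a cis middle double bond.

The single change between the two structures is the group on C4: the 3,5-difluorophenyl member carries there a phenyl ring with two fluorine atoms, bonded through a ring carbon, and the phenoxy member carries an oxygen atom that links C4 to an unsubstituted phenyl ring. On the left-hand side of each reaction stands a six-membered ring of S3, C5, C1, C4, C7 and C8, in which sulfur is bonded to C5 and to C8 and the double bonds are C7-C4 and C1-C5. On the right-hand side stands an open chain whose atoms are bonded in the sequence S3, C5, C1, C4, C7, C8, with sulfur as a terminal atom bonded to C5 alone. In both members S3-C8 breaks. S3-C5 rises to a double bond, C8-C7 rises to a double bond, and C4-C1 rises to a double bond. C7-C4 drops to a single bond, and C1-C5 drops to a single bond. The changed group stands on C4 on both sides, directly on an atom whose bonds change. From the bond that breaks it stands further off: C7 lies between C4 and C8, and C1 and C5 lie between C4 and S3.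

Reactants and products keep their gas-phase structures, and the solvent model is applied to these in a single-point calculation; what is compared throughout is the electronic reaction energy at B3LYP-D3(BJ)/def2-SVP; both reaction energies are defined alike: the difference between the reactant and the product, each at its lowest located minimum, with the left-hand side subtracted; lower means more negative or less positive, and a lower member is named only where the two differ by more than 1.0 kcal/mol.

In the gas phase, 13.2 kcal/mol is computed as the reaction energy of the 3,5-difluorophenyl member, 10.6 kcal/mol as that of the phenoxy member: a difference of 2.6 kcal/mol, and the phenoxy member lies lower.

Taken in a conductor-like polarizable continuum model of toluene, the reaction energy is 12.5 kcal/mol in the 3,5-difluorophenyl member's case and 9.1 kcal/mol in the phenoxy member's: the phenoxy member is lower in reaction energy by 3.4 kcal/mol.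

The difference, the phenoxy member's reaction energy less the 3,5-difluorophenyl member's, is itself a reaction energy: that of a formal exchange, the phenoxy member's reaction run forwards and the 3,5-difluorophenyl member's run backwards.

From the gas phase to the conductor-like model of toluene, -0.7 kcal/mol is the shift of the 3,5-difluorophenyl member's reaction energy and -1.5 kcal/mol that of the phenoxy member's; that takes the difference from -2.6 kcal/mol to -3.4 kcal/mol: a change of 0.8 kcal/mol.

From 205 reactions of this class 222 pairs were formed and counted: a reaction energy shifts by 0.7 kcal/mol in the median, a difference by 0.3 kcal/mol (sizes only); eight in ten differences change by 0.6 kcal/mol at most; a lower member can be named in the gas phase in 181 pairs: in the conductor-like model of toluene the same member is lower in 177, the other in none, and the call is too close in 4; that count includes this pair.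

On a further pair from this class, take the difference as it stands in the gas phase and use that value in the conductor-like model of toluene: eight pairs out of ten stay within 0.6 kcal/mol; the ranking is kept in 177 of 181 ranked pairs; for a single reaction energy the median shift is 0.7 kcal/mol, two times the difference's 0.3 kcal/mol or more; what is measured is the change of medium, not the error of the continuum model.

This pair: a change of 0.8 kcal/mol in the difference, outside the 0.6 kcal/mol that covers eight pairs in ten; in the gas phase as in the conductor-like model of toluene, the lower reaction energy belongs to the phenoxy member.

How often such an estimate holds was counted on some computed cases of the class; for further cases it may hold less often.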